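`[H]/N=[C:7]1\[C-:2](C)[C@@H:3](C)[NH2+:8]1`

Look at the four atoms C7, C2, C3 and N8, for every bond that changes in this step lies among them. In the reactant `[H]/N=[C:7]1\[C-:2](C)[C@@H:3](C)[NH2+:8]1` they are joined in a four-membered ring as drawn. N8 is an ammonium nitrogen carrying a formal positive charge, C2 carries a methyl group and a formal negative charge, C3 carries a methyl group and a hydrogen, and C7 bears the imine nitrogen outside the ring.

What has to happen to reach the product `[H]/N=[C:7](\[C:2](C)=[CH:3]/C)[NH2:8]`? Read it off the drawings. N8-C3 breaks, and the ring is open. C2-C3 rises to a double bond. N8 stays on C7 as a neutral amino group, and both formal charges are gone. At the saddle point the reacting atoms form a ring of four atoms.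

Where do the structures come from? The saddle point and the minima on both sides of it were optimised at B3LYP-D3(BJ)/def2-SVP in the gas phase. Every other level you will meet today is a single point on those structures.

Now you can put the questions. How high is the climb out of the reactant minimum? How much does that height move when you change the level? And what does the dispersion term contribute to it?

Before any energy, fix the convention: what follows is electronic energy at B3LYP-D3(BJ)/def2-SVP in the gas phase wherever nothing else is named, with each barrier counted from the minimum at the reactant end of the path.

Take the dispersion term to begin with: at B3LYP-D3(BJ)/def2-SVP, in electronic energy, the D3(BJ) dispersion term moves the barrier, counted from the minimum at the reactant end of the path, by 0.1 kcal/mol, which counts as about the same.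

Then go on to the two levels with the other basis set. What does the first of them do to the barrier? You find that, set against B3LYP-D3(BJ)/def2-SVP, M06-2X/def2-TZVP//B3LYP-D3(BJ)/def2-SVP raises the barrier, counted from the minimum at the reactant end of the path, by 3.4 kcal/mol, both in electronic energy in the gas phase.

And the second? Here, set against B3LYP-D3(BJ)/def2-SVP, ωB97M-V/def2-TZVP//B3LYP-D3(BJ)/def2-SVP raises the barrier, counted from the minimum at the reactant end of the path, by 2.3 kcal/mol, both in electronic energy in the gas phase.

With the shifts in hand, you can write down the heights themselves, in the same order of levels: the barrier in electronic energy above the minimum at the reactant end of the path in the gas phase, always with the saddle point and the minima on both sides as optimised at B3LYP-D3(BJ)/def2-SVP, comes to 14.0 kcal/mol at B3LYP-D3(BJ)/def2-SVP, 14.0 kcal/mol at B3LYP/def2-SVP, 17.4 kcal/mol at M06-2X/def2-TZVP and 16.3 kcal/mol at ωB97M-V/def2-TZVP.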